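`[BH3-:4][NH3+:7].C/[N:3]=[CH:1]/c1ccncc1>>[BH2:4][NH2:7].C[NH:3][CH2:1]c1ccncc1`

`[BH3-:4][NH3+:7].C/[CH:1]=[N:3]/C>>[BH2:4][NH2:7].C[CH2:1][NH:3]C`

As drawn, from left to right, either reaction is a transfer of two hydrogens from an amine borane to an imine.

The 4-pyridyl member and the methyl member start from the same amine borane, `[BH3-:4][NH3+:7]`, in which boron B4 and nitrogen N7 are joined by a single bond and each carries three hydrogens. Its partner in each case is an imine with a C1-N3 double bond, where N3 bears a methyl group and C1 bears one hydrogen. The same atoms react in both members. The bonds H7-N7 and B4-H4 break, and the bonds H7-N3 and H4-C1 form. C1-N3 drops to a single bond.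

One group is changed, the one on C1. In the 4-pyridyl member, `C/[N:3]=[CH:1]/c1ccncc1`, C1 is bonded to a six-membered pyridine ring through the ring carbon opposite the ring nitrogen. In the methyl member, `C/[CH:1]=[N:3]/C`, C1 is bonded to a methyl group. C1 is one end of the new H4-C1 bond, so the changed group stands directly on an atom that gains a bond.

Both members give the aminoborane `[BH2:4][NH2:7]`, with two hydrogens each on B4 and N7. The amine product of the 4-pyridyl member is `CNCc1ccncc1`, and that of the methyl member is `CCNC`.

The barriers are given at B3LYP-D3(BJ)/def2-SVP, in the gas phase, all of them; two barriers that lie 1.0 kcal/mol or less apart count as too close to call; no structure is optimised anew for the other kind of energy: geometries and harmonic frequencies are those of B3LYP-D3(BJ)/def2-SVP; both members' barriers are counted from the separated molecules; for the free energies every molecule counts as an ideal gas at 1 atm and 298.15 K; the free energy, unlike the electronic energy, counts that two separate molecules give up free motion to reach one saddle point. The 4-pyridyl member's barrier stands at 6.8 kcal/mol and the methyl member's at 5.2 kcal/mol in electronic energy: the two lie 1.6 kcal/mol apart, and the methyl member has the lower barrier. In free energy the calculation gives 15.9 kcal/mol for the 4-pyridyl member and 14.9 kcal/mol for the methyl member; at 1.0 kcal/mol apart the two are too close to call. From electronic energy to free energy the 4-pyridyl member's barrier moves by +9.1 kcal/mol and the methyl member's by +9.7 kcal/mol: the gap (the methyl member's barrier less the 4-pyridyl member's) goes from -1.6 kcal/mol to -1.0 kcal/mol and so moves by 0.6 kcal/mol. With 78 pairs of 80 reactions of this class counted, 10.5 kcal/mol is the median size of a barrier's move and 0.6 kcal/mol that of a gap's; eight of ten gaps move by 1.1 kcal/mol or less; counted over the 46 pairs whose gap is called in electronic energy: the same order in free energy in 34, the other order in none, too close to call in 12; this pair is one of those counted. If a further pair of this class is in question, the estimate of the gap in free energy is the gap in electronic energy, to within 1.1 kcal/mol in eight cases of ten; a single barrier is another matter: its median move, 10.5 kcal/mol, is at least twice the gap's, 0.6 kcal/mol; the 1.1 kcal/mol comes from the spread of the gaps' moves and says nothing of the error of the harmonic treatment. This pair's gap moves by 0.6 kcal/mol, within the allowance of 1.1 kcal/mol; the order of the two is called in electronic energy and too close to call in free energy.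

How often such an estimate holds was counted on some computed cases of the class; for further cases it may hold less often.

The electronic barriers are better taken from ωB97M-V/def2-TZVP, which on the same geometries gives 13.9 kcal/mol for the 4-pyridyl member and 12.7 kcal/mol for the methyl member.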